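`[H]/[N:8]=[C:1](\C)[CH:9](N)[O:2]O`

Notes on this one, straight from the drawing: a methyl group sits on C1, and the neighbouring carbon C9 carries an amino group, a hydroperoxy group bound through O2, and one hydrogen: `[H]/[N:8]=[C:1](\C)[CH:9](N)[O:2]O>>C[C:1]1([O:2]O)[NH:8][CH:9]1N`. The class of this step gathers steps that start from one molecule, drawn from a public data set and recomputed at one level, in each of which, as here, a carbon-nitrogen bond forms, a carbon-oxygen bond forms, a carbon-oxygen bond breaks and a carbon-nitrogen double bond becomes a single bond. Of a structure only the changing bonds, and which of them have an atom in common, decide on membership; 9 non-hydrogen atoms is the largest member's size. The reactant is a single neutral open-chain molecule, with N8 double-bonded to C1 and bearing one hydrogen. C1 has three neighbours as drawn: the methyl carbon, N8 and C9. C9-O2 breaks and C1-O2 forms, so the hydroperoxy group changes carbon, from C9 to C1. In the same step C9-N8 forms, and C1-N8 drops to a single bond. C9 thereby trades O2 for N8 as a neighbour, and O2 becomes the fourth neighbour of C1. At the saddle point the reacting atoms C1, N8, C9 and O2 form a ring of four atoms. The product `C[C:1]1([O:2]O)[NH:8][CH:9]1N` has a new three-membered ring made of C1, N8 and C9: C1 now bears the methyl and hydroperoxy groups, C9 the amino group and one hydrogen, and N8 one hydrogen. Both barriers count from the minimum at the reactant end of the path, at B3LYP-D3(BJ)/def2-SVP in the gas phase, with geometries and harmonic frequencies of that level; in this class one molecule passes through the saddle point. The energy that vibrations keep at absolute zero, the zero-point energy, differs between starting point and saddle point: that difference is added to the electronic barrier. This step's barrier is 49.5 kcal/mol in electronic energy and 47.2 kcal/mol with zero-point energy: a correction of -2.3 kcal/mol. Among 64 steps of this class the correction runs from -3.2 kcal/mol to -1.3 kcal/mol in four cases of five, with -2.2 kcal/mol as its median; the step told here lies inside that range. With only the electronic barrier of a further step in hand: take off 2.2 kcal/mol, keep 1.0 kcal/mol as margin; at least four of five counted steps lay inside. For this step the median correction gives 47.3 kcal/mol, the computed barrier 47.2 kcal/mol: a gap of 0.1 kcal/mol, inside the margin.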